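We begin with the ring of atoms in which the bonds change, and we put the whole step on the board: `C/[N+:9]([O-:2])=[CH:6]/c1cccs1.FC[C:5]#[CH:3]>>C[N:9]1[O:2][C:5](CF)=[CH:3][C@H:6]1c1cccs1`. At the saddle point, the reacting atoms form a ring of five atoms: C6, N9, O2, C5 and C3.

As drawn, from left to right, this step is a 1,3-dipolar cycloaddition of a nitrone to an alkyne.

Let us read the drawing. On the left, N9 carries the methyl group and a formal positive charge, O2 carries a formal negative charge, and C6 carries the thiophene ring and is double-bonded to N9. In the other partner, C5 and C3 are joined by a triple bond; C5 bears the fluoromethyl group, and C3 is the terminal carbon with its hydrogen. On the right, C6-C3 is a new bond and O2-C5 is a new bond. C6-N9 drops to a single bond, and C3-C5 stands as a double bond in the product.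

We have the saddle point and the minima on both sides optimised at B3LYP-D3(BJ)/def2-SVP in the gas phase, and every other level is a single point on those geometries. What does each of those levels do to the barrier? How high is the barrier at each one? And what does each level give for the reaction energy?

One convention goes on the board now: unless something else is named, barriers are counted from the complex of the two partners and given in electronic energy, in the gas phase, at B3LYP-D3(BJ)/def2-SVP.

We take the shifts one level at a time. To begin, set against B3LYP-D3(BJ)/def2-SVP, B3LYP/6-31G(d)//B3LYP-D3(BJ)/def2-SVP moves the barrier, counted from the complex of the two partners, by 0.9 kcal/mol: the two values count as about the same; both barriers are in electronic energy in the gas phase. Next, set against B3LYP-D3(BJ)/def2-SVP, M06-2X/def2-TZVP//B3LYP-D3(BJ)/def2-SVP raises the barrier, counted from the complex of the two partners, by 3.4 kcal/mol; both barriers are in electronic energy in the gas phase. We turn to the third level: set against B3LYP-D3(BJ)/def2-SVP, ωB97M-V/def2-TZVP//B3LYP-D3(BJ)/def2-SVP raises the barrier, counted from the complex of the two partners, by 1.7 kcal/mol; both barriers are in electronic energy in the gas phase. For the fourth, set against B3LYP-D3(BJ)/def2-SVP, ωB97X-D/def2-SVP//B3LYP-D3(BJ)/def2-SVP raises the barrier, counted from the complex of the two partners, by 1.1 kcal/mol; both barriers are in electronic energy in the gas phase.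

Now we write the barriers themselves beside those shifts: the barrier in electronic energy above the complex of the two partners in the gas phase, always with the saddle point and the minima on both sides as optimised at B3LYP-D3(BJ)/def2-SVP, comes to 18.6 kcal/mol at B3LYP-D3(BJ)/def2-SVP, 19.5 kcal/mol at B3LYP/6-31G(d), 22.0 kcal/mol at M06-2X/def2-TZVP, 20.3 kcal/mol at ωB97M-V/def2-TZVP and 19.7 kcal/mol at ωB97X-D/def2-SVP.

The last column on the board holds the reaction energies. The calculation starts us off with a -33.4 kcal/mol reaction energy in electronic energy between the minima at the two ends of the path at B3LYP-D3(BJ)/def2-SVP in the gas phase. The next two entries are a -34.8 kcal/mol reaction energy in electronic energy between the minima at the two ends of the path at B3LYP/6-31G(d)//B3LYP-D3(BJ)/def2-SVP in the gas phase and a -35.8 kcal/mol reaction energy in electronic energy between the minima at the two ends of the path at M06-2X/def2-TZVP//B3LYP-D3(BJ)/def2-SVP in the gas phase. We close the column with a -38.9 kcal/mol reaction energy in electronic energy between the minima at the two ends of the path at ωB97M-V/def2-TZVP//B3LYP-D3(BJ)/def2-SVP in the gas phase and a -41.4 kcal/mol reaction energy in electronic energy between the minima at the two ends of the path at ωB97X-D/def2-SVP//B3LYP-D3(BJ)/def2-SVP in the gas phase.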